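The step `O=[C:9]=[CH:4]Br.C1CC([CH:6]=[O:1])C1>>O=[C:9]1[C@@H:4](Br)[C@H:6](C2CCC2)[O:1]1` has to make two bonds, C4-C6 and C9-O1, and it breaks none outright. As drawn, from left to right, this step is a [2+2] cycloaddition of a ketene with a carbonyl compound to a beta-lactone. The ketene is bromoketene, `O=[C:9]=[CH:4]Br`. Its central carbon, C9, carries two double bonds, one to the unlabelled oxygen and one to C4, and C4, at the end of this cumulated chain, bears one hydrogen and the bromine atom. The carbonyl compound is cyclobutanecarbaldehyde, `C1CC([CH:6]=[O:1])C1`. Its aldehyde carbon, C6, carries a double bond to O1, one hydrogen and a cyclobutyl group, a ring of four carbons attached to C6 through one of them. The bonds of that ring stand outside the change as drawn. The new connections pair the atoms crosswise: C4 of the ketene joins C6 of the aldehyde, and C9 of the ketene joins O1. Each molecule gives two adjacent atoms to the new skeleton. C4-C9 drops to a single bond, and C6-O1 drops to a single bond. The double bond from C9 to the unlabelled oxygen stays as drawn. The product, `O=[C:9]1[C@@H:4](Br)[C@H:6](C2CCC2)[O:1]1`, holds a new four-membered ring of C9, C4, C6 and O1. In it, C9 is the lactone carbonyl carbon, C4 bears the bromine atom and one hydrogen, and C6 bears the cyclobutyl group and one hydrogen. C4 and C6 are both stereocentres, each with the configuration drawn. Counted from the separated molecules: electronic energies, gas phase, geometries from B3LYP-D3(BJ)/def2-SVP throughout. 17.2 kcal/mol at B3LYP/def2-SVP, 12.5 kcal/mol at B3LYP-D3(BJ)/def2-SVP: this step's barrier moves by -4.7 kcal/mol between the two. Eight of ten of the 357 steps of its class computed alike show a move between -7.6 kcal/mol and -4.4 kcal/mol, with a median of -5.8 kcal/mol: this step lies inside that span. A next step of this class computed alike: its barrier at B3LYP/def2-SVP plus the class's median, give or take 1.8 kcal/mol, is what to expect at B3LYP-D3(BJ)/def2-SVP: it held in eight of ten or more of these steps. For this step too the sum came within the allowance: 11.4 kcal/mol, 1.1 kcal/mol from its barrier at B3LYP-D3(BJ)/def2-SVP.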